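Which bonds have to be made and broken when `O=[C:5]1[CH2:9]/[C:3](=C\OC(F)(F)F)[O:1]1>>O=[C:5]=[CH2:9].FC(F)(F)OC=[C:3]=[O:1]` is read from left to right? As drawn, from left to right, this step is a [2+2] cycloreversion of a 4-alkylidene beta-lactone to two ketenes. Two bonds have to break, C9-C3 and C5-O1, and the making lies in two bonds that already exist, C9-C5 and O1-C3, each of which rises to a double bond. The reactant `O=[C:5]1[CH2:9]/[C:3](=C\OC(F)(F)F)[O:1]1` has a four-membered ring of O1, C5, C9 and C3. C5 is the lactone's carbonyl carbon, and C9 is a methylene carbon. C3 carries an exocyclic double bond to a carbon with one hydrogen, and this carbon bears the oxygen of the trifluoromethoxy group. One product is the unsubstituted ketene `[CH2:9]=[C:5]=O`, with C9 as its methylene end and C5 as its central carbon. The other product is the substituted ketene `[O:1]=[C:3]=COC(F)(F)F`, with C3 as its central carbon and O1 as its oxygen. The exocyclic double bond of the reactant is the carbon-carbon double bond of this ketene, whose outer carbon holds the trifluoromethoxy group. The zero of every barrier is the reactant at its lowest located minimum; nothing was optimised in a solvent model: the gas-phase geometries are kept, and the energy in such a model is computed on them as they are; one level serves throughout, B3LYP-D3(BJ)/def2-SVP, and the energies are electronic. This step's barrier is 44.1 kcal/mol in the gas phase and 41.2 kcal/mol in a conductor-like polarizable continuum model of toluene; that makes a shift of -2.9 kcal/mol. Taking the 55 counted steps of the class together, this change of medium moves the barrier by -2.5 kcal/mol in the median; -3.6 kcal/mol to -1.5 kcal/mol covers eight of ten steps; this step is one of the counted; it lies within that span. As for a further step of this class, the barrier in the gas phase less 2.5 kcal/mol serves as the estimate of the one in the conductor-like model of toluene, in most cases within 1.1 kcal/mol (so far does the span reach from its median); what the margin covers is the shift's spread among the counted steps, not a model's error. This step's barrier by the rule is 44.1 kcal/mol less 2.5 kcal/mol, which is 41.6 kcal/mol, while the conductor-like model of toluene gives 41.2 kcal/mol, so that 0.4 kcal/mol lies between the two, inside the margin; the barrier in the gas phase, left as it is, lies 2.9 kcal/mol from the value computed in the conductor-like model of toluene.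

How often such an estimate holds was counted on some computed cases of the class; for further cases it may hold less often.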